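In `O=[S@@:2](c1ccccc1)[O:6][CH2:8][C:3]#[C:4]C1CC1>>O=[S:2](c1ccccc1)(=[O:6])[C:4](C1CC1)=[C:3]=[CH2:8]`, the bond to be made is C4-S2 and the bond to be broken is C8-O6. The step drawn here, read from left to right, is a [2,3] rearrangement of a propargyl sulfinate to an allenyl sulfone. The reactant `O=[S@:2]([O:6][CH2:8][C:3]#[C:4]C1CC1)c1ccccc1` carries sulfur S2 as a stereocentre, with a phenyl ring, one unlabelled oxygen joined by a double bond, and O6 joined by a single bond. O6 links S2 to the methylene carbon C8, which bears two hydrogens and is attached to the alkyne carbon C3. C3 is triply bonded to C4, and C4 bears a cyclopropyl group. In the reactant S2 and C4 stand apart along the chain through O6, C8 and C3, with three atoms lying between them. At the saddle point the reacting atoms S2, O6, C8, C3 and C4 form a ring of five atoms. In the product `[CH2:8]=[C:3]=[C:4](C1CC1)[S:2](=O)(=[O:6])c1ccccc1`, O6-S2 rises to a double bond, and S2 bears two doubly bonded oxygens, the phenyl ring and C4. C4-C3 drops to a double bond and C3-C8 rises to a double bond, which leaves C3 as the middle carbon of an allene, C8 as its terminal methylene and C4 as its substituted end, with the cyclopropyl group and S2 attached. Gas phase, electronic energies, barriers from the reactant at its lowest located minimum; the geometries come from B3LYP-D3(BJ)/def2-SVP. -5.4 kcal/mol: by so much this step's barrier moves from B3LYP-D3(BJ)/def2-SVP, 31.7 kcal/mol, to B3LYP-D3(BJ)/def2-TZVP, 26.3 kcal/mol. In its class the 85 steps computed alike have a median move of -6.2 kcal/mol; eight of ten of those steps lie between -7.2 kcal/mol and -5.6 kcal/mol: this step lies over the upper end of that span. What carries over to a next step computed alike is the barrier at B3LYP-D3(BJ)/def2-SVP plus the class's median, with an allowance of 1.0 kcal/mol, as an estimate of the barrier at B3LYP-D3(BJ)/def2-TZVP: no fewer than eight of ten counted steps lay within the allowance. With no median added, this step's two barriers, 31.7 kcal/mol and 26.3 kcal/mol, are 5.4 kcal/mol apart; after the median is added the sum, 25.5 kcal/mol, stands 0.8 kcal/mol away, within the allowance; the allowance is the greater distance from the median to an end of the span, so a step past the end nearer the median may still lie within it. This step is itself among the 85 steps counted.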